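The bonds to be made and broken can be read from `FC(F)(F)[C:8]#[N+:6][O-:2].C[C:5](C)=[N:4]CC#N>>C[C:5]1(C)[O:2][N:6]=[C:8](C(F)(F)F)[N:4]1CC#N`: C8-N4 and O2-C5 are the two that have to be made, and C8-N6 and N4-C5 are the two that give up bond order as drawn.

As drawn, from left to right, this step is a 1,3-dipolar cycloaddition of a nitrile oxide to an imine.

The nitrile oxide `FC(F)(F)[C:8]#[N+:6][O-:2]` offers a chain of three reacting atoms. C8 is triply bonded to N6, and N6 is singly bonded to O2; N6 carries the formal positive charge and O2 the formal negative charge. C8 and O2 are the two ends of this chain, and the trifluoromethyl group on C8 is the one substituent it carries. The imine `C[C:5](C)=[N:4]CC#N` offers the double bond between C5 and N4. C5 bears two methyl groups and no hydrogen. N4 bears a cyanomethyl group, joined through its methylene end, and the cyano group at the far end of that substituent stands outside the bond changes as drawn. Each end of the chain meets one end of the double bond: C8 meets N4, and O2 meets C5. C8-N6 drops to a double bond and N4-C5 drops to a single bond. No bond is broken outright, and the drawn product carries neither of the two formal charges. That product, `C[C:5]1(C)[O:2][N:6]=[C:8](C(F)(F)F)[N:4]1CC#N`, holds a new five-membered ring, which runs through C5, O2, N6, C8 and N4. C5 now bears O2, N4 and its two methyl groups, and N4 bears C5, C8 and the cyanomethyl group.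

Barriers from the separated molecules, in electronic energy, in the gas phase, on geometries optimised at B3LYP-D3(BJ)/def2-SVP. This step's barrier is 10.3 kcal/mol at M06-2X/def2-TZVP and 8.7 kcal/mol at ωB97M-V/def2-TZVP: it moves by -1.6 kcal/mol. Eight of ten of the 50 steps of its class computed alike show a move between -3.4 kcal/mol and -1.6 kcal/mol, with a median of -2.6 kcal/mol: this step lies at the upper edge of that span. What to allow for on a next step of this class computed alike: 1.0 kcal/mol around the barrier at M06-2X/def2-TZVP with the class's median added, as in eight of ten or more of these steps. This step's own sum, 7.7 kcal/mol, misses its barrier at ωB97M-V/def2-TZVP by 1.0 kcal/mol: within the allowance; taken as it is, the barrier at M06-2X/def2-TZVP misses that at ωB97M-V/def2-TZVP by 1.6 kcal/mol; this step is itself among the 50 steps counted.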